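The bonds to make in `[CH2:4]=[N+:5]=[N-:1].O=[N+]([O-])c1ccc([C:6](c2ccccc2)=[S:2])cc1>>O=[N+]([O-])c1ccc([C@@:6]2(c3ccccc3)[N:1]=[N:5][CH2:4][S:2]2)cc1` are two, C4-S2 and N1-C6, and no bond breaks outright; S2-C6 drops to a single bond, and C4-N5 drops to a single bond. As drawn, from left to right, this step is a 1,3-dipolar cycloaddition of a diazo compound to a thiocarbonyl group. The other way round in which these two partners could join is not computed here, so this calculation says nothing on which way round is preferred. Partner A is `[CH2:4]=[N+:5]=[N-:1]`, which bears N1, C4 and N5, and partner B is `O=[N+]([O-])c1ccc([C:6](=[S:2])c2ccccc2)cc1`, which bears S2 and C6.

Now look at what sits on the reacting atoms. C6 carries a phenyl ring and a para-nitrophenyl ring, while C4 is a plain methylene end with two hydrogens. The drawn product holds a ring of five atoms. Three things are open from the drawing alone. Does anything stop on the way to that ring? How far has each new bond come at the top of the path? And what does it cost to get each partner into shape?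

Is there an intermediate to worry about? The path has a single stage. At the saddle point, the optimised structure has lengths of 2.34 Å for C4-S2 and 2.39 Å for N1-C6 at the transition state. At the other end, the ring bonds show a C4-S2 distance of 1.83 Å at the product end of the path and an N1-C6 distance of 1.51 Å.

How far along is that, in terms of bonding? The bond orders are of Wiberg's kind, in the IAO basis and the charges are IAO charges, at B3LYP-D3(BJ)/def2-SVP. The saddle point carries a C4-S2 bond order of 0.41 at the transition state and an N1-C6 bond order of 0.24. C4-S2 has made 40% of its change in bond order, and N1-C6 has made 24% of its change in bond order. What about the two bonds that have to give way to single bonds? The same structure has an S2-C6 bond order of 1.45 and a C4-N5 bond order of 1.29. Where does this place the saddle point between the two ends? The transition state is early, and the two forming bonds have made 32% of their change in bond order on average at the transition state.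

Now for the energies. The level is ωB97M-V/def2-TZVP//B3LYP-D3(BJ)/def2-SVP in the gas phase and the energies are given in electronic energy, unless something else is named; a barrier is counted from the complex of the two partners. How high is the climb from the complex? The calculation gives an 8.0 kcal/mol barrier in electronic energy above the complex of the two partners at ωB97M-V/def2-TZVP//B3LYP-D3(BJ)/def2-SVP in the gas phase. What does bending each partner into its saddle-point shape cost? The electronic distortion energy of partner B at B3LYP-D3(BJ)/def2-SVP in the gas phase, 3.1 kcal/mol, is smaller than that of partner A, 14.4 kcal/mol. Set beside those costs is an electronic interaction energy of -17.0 kcal/mol between the two distorted partners at the transition state at B3LYP-D3(BJ)/def2-SVP in the gas phase. And where does the step finish? The path closes with a reaction energy of -26.8 kcal/mol in electronic energy between the minima at the two ends of the path at ωB97M-V/def2-TZVP//B3LYP-D3(BJ)/def2-SVP in the gas phase.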